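The forecaster had the drawn structures, the bonds that change, the level and the medium in front of it, and it had no number from the calculation. The reaction as drawn is `[H]/N=[C:7](\[NH2:6])[C:8](C)(C)[C:9](C)=O>>C[C:8](C)=[C:7]=N.C[C:9](=O)[NH2:6]`. On the left stands one molecule, an amidine. Its carbon C7 carries the amino nitrogen N6 and a second nitrogen, joined by a double bond, that bears a hydrogen. C7 is also bonded to C8, a quaternary carbon with two methyl groups. The fourth bond of C8 goes to C9, a ketone carbon with its own methyl group. On the right stand two molecules, the ketenimine `C[C:8](C)=[C:7]=N` and the amide `C[C:9]([NH2:6])=O`. The second nitrogen ends up in the ketenimine, and the two methyl groups stay on C8. The oxygen and the methyl group of C9 end up in the amide, now with N6 on C9.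

Reading the two sides, C9-N6 forms, C8-C9 breaks and C7-N6 breaks, while C8-C7 rises to a double bond. Two bonds break and one forms. The reacting atoms N6, C7, C8 and C9 form a ring of four atoms at the transition state.

The forecaster argued that such a ring would be hard to reach. It reasoned that overlap would be poor for a nitrogen leaving a trigonal carbon while attacking a carbonyl carbon in the same ring. The forecaster expected the amidine nitrogen to attack the ketone carbon readily. The forecaster guessed a figure for the barrier from these points. The forecaster expected the amide and the ketenimine to make the step tolerable but short of strongly downhill. It judged bond making and bond breaking to be roughly balanced, and it concluded that the transition state would be central. The forecaster expected the new C9-N6 bond to be partly formed at the saddle point, short of amide length. It expected C7-N6 to be clearly stretched past an ordinary single bond. The forecaster guessed a length for each of these two bonds.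

How high is the climb to that ring? Energies are given in electronic energy at ωB97M-V/def2-TZVP//B3LYP-D3(BJ)/def2-SVP in the gas phase, unless something else is named, and a barrier is counted from the minimum at the reactant end of the path. To reach it, the calculation gives a 67.0 kcal/mol barrier in electronic energy above the minimum at the reactant end of the path at ωB97M-V/def2-TZVP//B3LYP-D3(BJ)/def2-SVP in the gas phase. The blind forecast of 48.0 kcal/mol for the barrier in electronic energy above the minimum at the reactant end of the path at ωB97M-V/def2-TZVP//B3LYP-D3(BJ)/def2-SVP in the gas phase was 19.0 kcal/mol too low. The whole step carries a reaction energy in electronic energy between the minima at the two ends of the path at ωB97M-V/def2-TZVP//B3LYP-D3(BJ)/def2-SVP in the gas phase that comes to 18.1 kcal/mol.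

Where does the leaving nitrogen sit at the top? The optimised reactant has C7-N6 measuring 1.37 Å at the reactant end of the path. The ring has C7-N6 measuring 1.53 Å at the transition state. The forecast of 1.95 Å for C7-N6 was 0.42 Å too long.

Now the bond that nitrogen is making. The amide has C9-N6 measuring 1.37 Å at the product end of the path. The ring has C9-N6 measuring 1.57 Å at the transition state. The forecast of 1.70 Å for C9-N6 was 0.13 Å too long, which counts as a hit.

That leaves the carbon-carbon bond that breaks. The reactant has C8-C9 measuring 1.55 Å at the reactant end of the path, and the saddle point has C8-C9 measuring 2.46 Å at the transition state. The structure at the top has a single imaginary frequency of 116i cm-1. Of the stretching of the three forming and breaking bonds in the imaginary mode, C8-C9 makes up 93%, while of the stretching of the three forming and breaking bonds in the imaginary mode, C9-N6 makes up 6%, and of the stretching of the three forming and breaking bonds in the imaginary mode, C7-N6 makes up 1%.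

Lengths alone leave open how far each bond has come, and bond orders speak to that: the charges are IAO charges and the bond orders are of Wiberg's kind, in the IAO basis, at B3LYP-D3(BJ)/def2-SVP. At the top of the climb, the bond order of C8-C9 at the transition state, 0.22, is smaller than that of C7-N6, 0.82. Beside these stand a bond order of 0.76 for C9-N6 at the transition state and a bond order of 1.31 for C8-C7.

Two atoms deserve a look. The reactant shows a charge of -0.49 e on N6 at the reactant end of the path, and the saddle point shows a charge of -0.28 e on N6 at the transition state. For the carbon that parts from C9, the reactant shows a charge of -0.02 e on C8 at the reactant end of the path, and the saddle point shows a charge of -0.14 e on C8 at the transition state.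

How far has each bond come? C9-N6 has made 62% of its change in bond order. C8-C9 has made 77% of its change in bond order. C7-N6 has made 31% of its change in bond order. At the transition state, C8-C9 is further along than C7-N6, and at the transition state, C7-N6 is less advanced than C9-N6. The three forming and breaking bonds have made 57% of their change in bond order on average at the transition state. The structure has a synchronicity of 0.77 at the transition state. The blind forecast that the transition state would be central holds: the saddle point is central.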